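`C[C:4]1=[C:7](c2ccc(C(F)(F)F)cc2)[CH2:3][O:9][S@@:5](=O)[CH2:1]1`

Two bonds have to be broken in this step, and no new link between separate atoms has to be made. C1-S5 breaks and C3-O9 breaks in the reaction as drawn: `C[C:4]1=[C:7](c2ccc(C(F)(F)F)cc2)[CH2:3][O:9][S@@:5](=O)[CH2:1]1>>C[C:4]([C:7](c1ccc(C(F)(F)F)cc1)=[CH2:3])=[CH2:1].O=[S:5]=[O:9]`. The step drawn here, read from left to right, is a retro-hetero-Diels-Alder loss of sulfur dioxide from a sultine to a diene.

The starting material, `C[C:4]1=[C:7](c2ccc(C(F)(F)F)cc2)[CH2:3][O:9][S@@:5](=O)[CH2:1]1`, is a six-membered ring of C1, C4, C7, C3, O9 and S5, with one carbon-carbon double bond, between C4 and C7. C1 and C3 are both methylene carbons: C1 lies between S5 and C4, and C3 lies between C7 and O9. C4 carries a methyl group. C7 carries a phenyl ring with a trifluoromethyl group para to C7. S5 is bonded to C1 and O9 and carries one further oxygen through a double bond, and its configuration is drawn as defined. None of the bonds in the methyl group, the phenyl ring or the trifluoromethyl group changes, and no hydrogen moves between atoms.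

Read from left to right, the loss of those two bonds opens the ring at two places. O9-S5 rises to a double bond, and S5 now bears two doubly bonded oxygens in the small product, `O=S=O`. On the carbon side, C1-C4 rises to a double bond, C7-C3 rises to a double bond, and C4-C7 drops to a single bond. The other product, `[CH2:1]=[C:4](C)[C:7](=[CH2:3])c1ccc(C(F)(F)F)cc1`, is an open-chain diene: C1 and C3 are now methylene ends, C4 bears the methyl group, and C7 bears the substituted phenyl ring. At the saddle point the reacting atoms form a ring of six atoms, and the transition state is endo.

Electronic energies in the gas phase, barriers from the reactant at its lowest located minimum; both levels on geometries from B3LYP-D3(BJ)/def2-SVP. +5.1 kcal/mol: by so much this step's barrier moves from B3LYP-D3(BJ)/def2-SVP, 17.9 kcal/mol, to ωB97M-V/def2-TZVP, 23.0 kcal/mol. Eight of ten of the 105 steps of its class computed alike show a move between +3.5 kcal/mol and +7.6 kcal/mol, with a median of +4.9 kcal/mol: this step lies inside that span. Add the class's median to a barrier at B3LYP-D3(BJ)/def2-SVP: in eight of ten or more of these steps the sum lay within 2.7 kcal/mol of the barrier at ωB97M-V/def2-TZVP; on a next step of the class allow for as much. For this step too the sum came within the allowance: 22.8 kcal/mol, 0.2 kcal/mol from its barrier at ωB97M-V/def2-TZVP; without the median added the miss is 5.1 kcal/mol; this step is one of the 105 steps counted.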